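The forecaster had before it only the drawn reactant `[H]/N=[CH:7]\[C:4](=C)/[C:8](C)=[CH:2]\C`, the drawn product `[H]/N=[CH:7]\[C@@H:2](C)[C:8](C)=[C:4]=C`, the list of bonds that change, and the question asked; no computed length, energy or bond order was available to it. From the drawings alone the bookkeeping is plain. The iminomethyl carbon C7 is attached to C4 in the reactant and to C2 in the product. C7-C2 forms and C4-C7 breaks. C8 lies between C4 and C2, so the reacting atoms C7, C4, C8 and C2 make up a ring of four atoms at the transition state. In the product C2 is a saturated carbon that carries a methyl group, and C4 is the middle carbon of an allene.

The forecaster reasoned that a thermal shift of a carbon group across three atoms is orbitally disfavoured. It reasoned that the trigonal migrating carbon could not easily escape by inversion. The transition state was therefore expected to have diradical character, with C7 bridging C4 and C2. The forecaster thought that delocalisation of spin onto nitrogen and over the substituted allyl fragment would temper the cost, and it based its guess for the barrier on that. The forecaster judged the allene product to lie above the conjugated reactant, so it expected a late transition state. The breaking bond should then be stretched substantially and the forming bond fairly advanced. The forecaster argued that the methyl group on C2 would lengthen the forming bond somewhat, yet it still expected that bond to be the shorter of the two.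

Geometry comes before energy in the computed account. In the optimised saddle point, which has a single imaginary frequency of 725i cm-1, the new contact appears as a C7-C2 distance of 2.10 Å at the transition state. On this distance, the forecast of 2.15 Å for C7-C2 came out 0.05 Å too long, which counts as a hit. The bond being given up starts from a C4-C7 distance of 1.48 Å at the reactant end of the path and the saddle point has a C4-C7 distance of 2.09 Å at the transition state. The forecast of 2.25 Å for C4-C7 came out 0.16 Å too long.

How far each bond has come is a matter of bond orders, and the charges are IAO charges and the bond orders are of Wiberg's kind, in the IAO basis, at B3LYP-D3(BJ)/def2-SVP. By that count C7-C2 has covered 33% of the way to its product bond order at the transition state, while C4-C7 has covered 70% of the way to its product bond order. The calculation adds that on average the two forming and breaking bonds stand at 52% of their change in bond order. As to the place of the saddle point along the path, the blind forecast that the transition state would be late does not hold: the transition state is central.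

There remains the height of the saddle point. For what follows, energies are given in electronic energy at ωB97M-V/def2-TZVP//B3LYP-D3(BJ)/def2-SVP in the gas phase, unless something else is named, and a barrier is counted from the minimum at the reactant end of the path. With the saddle point and the minima on both sides kept as optimised at B3LYP-D3(BJ)/def2-SVP, the barrier in electronic energy above the minimum at the reactant end of the path in the gas phase comes to 88.1 kcal/mol at B3LYP-D3(BJ)/def2-SVP, 88.5 kcal/mol at M06-2X/def2-TZVP and 91.4 kcal/mol at ωB97M-V/def2-TZVP. For the height, then, the blind forecast of 42.0 kcal/mol for the barrier in electronic energy above the minimum at the reactant end of the path at ωB97M-V/def2-TZVP//B3LYP-D3(BJ)/def2-SVP in the gas phase came out 49.4 kcal/mol too low.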